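`CC(=O)[N-:4][N+:8](C)=[CH2:5].CN(C)[CH:6]=[CH2:3]`

Two bonds have to be made in this step: C5-C6 forms and N4-C3 forms. No bond is marked as breaking. The reactants are `CC(=O)[N-:4][N+:8](C)=[CH2:5]`, in which N4 bears a formal negative charge and carries the acetyl group, N8 bears a formal positive charge and a methyl group, and C5 is a terminal methylene carbon, and `CN(C)[CH:6]=[CH2:3]`, in which C6 carries the dimethylamino group and C3 is the terminal methylene carbon. As the new bonds close, C5-N8 drops to a single bond and C6-C3 drops to a single bond. The atoms N4, N8, C5, C6 and C3 are then linked in a cycle, so the product `CC(=O)[N:4]1[N:8](C)[CH2:5][C@H:6](N(C)C)[CH2:3]1` holds a five-membered ring with two adjacent nitrogen atoms, and both formal charges of the first reactant are gone. The dimethylamino group stands on the ring carbon next to C5, which fixes the orientation of the two molecules toward each other. The saddle point that was located has the endo shape.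

All stationary points, the saddle point and the minima on both sides, were optimised at B3LYP-D3(BJ)/def2-SVP in the gas phase; every other level enters as a single point on those structures. What remains open can be put as questions. How high is the barrier at the level of the optimisation? What does each of the other levels give for the same saddle point? By how much does each of them differ from the level of the optimisation? For what comes next, energies are given in electronic energy at B3LYP-D3(BJ)/def2-SVP in the gas phase, unless something else is named, and a barrier is counted from the separated molecules.

For the height of the saddle point, with the saddle point and the minima on both sides kept as optimised at B3LYP-D3(BJ)/def2-SVP, the barrier in electronic energy above the separated molecules in the gas phase comes to 13.9 kcal/mol at B3LYP-D3(BJ)/def2-SVP, 23.2 kcal/mol at B3LYP/6-31G(d), 13.5 kcal/mol at B3LYP-D3(BJ)/6-31G(d), 15.8 kcal/mol at M06-2X/6-31G(d), 19.9 kcal/mol at M06-2X/def2-TZVP and 19.4 kcal/mol at ωB97M-V/def2-TZVP.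

The energy of the ring closure is a separate matter. At the level of the optimisation the cycloaddition has a reaction energy in electronic energy between the separate, relaxed molecules of the two sides at B3LYP-D3(BJ)/def2-SVP in the gas phase that comes to -39.4 kcal/mol. The single points begin with a reaction energy in electronic energy between the separate, relaxed molecules of the two sides at B3LYP/6-31G(d)//B3LYP-D3(BJ)/def2-SVP in the gas phase that comes to -31.0 kcal/mol. Next comes a reaction energy in electronic energy between the separate, relaxed molecules of the two sides at B3LYP-D3(BJ)/6-31G(d)//B3LYP-D3(BJ)/def2-SVP in the gas phase that comes to -40.6 kcal/mol. The fourth entry is a reaction energy in electronic energy between the separate, relaxed molecules of the two sides at M06-2X/6-31G(d)//B3LYP-D3(BJ)/def2-SVP in the gas phase that comes to -47.9 kcal/mol. The fifth is a reaction energy in electronic energy between the separate, relaxed molecules of the two sides at M06-2X/def2-TZVP//B3LYP-D3(BJ)/def2-SVP in the gas phase that comes to -39.6 kcal/mol. The series ends with a reaction energy in electronic energy between the separate, relaxed molecules of the two sides at ωB97M-V/def2-TZVP//B3LYP-D3(BJ)/def2-SVP in the gas phase that comes to -42.4 kcal/mol.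

The shifts of the barrier against the level of the optimisation are taken in the same order of levels. Going from B3LYP-D3(BJ)/def2-SVP to B3LYP/6-31G(d)//B3LYP-D3(BJ)/def2-SVP, in electronic energy in the gas phase, raises the barrier, counted from the separated molecules, by 9.3 kcal/mol. Going from B3LYP-D3(BJ)/def2-SVP to B3LYP-D3(BJ)/6-31G(d)//B3LYP-D3(BJ)/def2-SVP, in electronic energy in the gas phase, moves the barrier, counted from the separated molecules, by 0.4 kcal/mol, which counts as about the same. Going from B3LYP-D3(BJ)/def2-SVP to M06-2X/6-31G(d)//B3LYP-D3(BJ)/def2-SVP, in electronic energy in the gas phase, raises the barrier, counted from the separated molecules, by 1.9 kcal/mol. Going from B3LYP-D3(BJ)/def2-SVP to M06-2X/def2-TZVP//B3LYP-D3(BJ)/def2-SVP, in electronic energy in the gas phase, raises the barrier, counted from the separated molecules, by 6.0 kcal/mol. Going from B3LYP-D3(BJ)/def2-SVP to ωB97M-V/def2-TZVP//B3LYP-D3(BJ)/def2-SVP, in electronic energy in the gas phase, raises the barrier, counted from the separated molecules, by 5.5 kcal/mol.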